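In `C[C@H:3]1[CH:5]=[C:7](c2ccc(Br)cc2)[CH2:6][C:8](=O)[O:2]1>>C/[CH:3]=[CH:5]\[C:7](c1ccc(Br)cc1)=[CH2:6].O=[C:8]=[O:2]` two bonds have to break, and no bond is made between atoms that stand apart in the reactant. C6-C8 breaks, and it is the link between the ring methylene C6 and the carbonyl carbon C8. C3-O2 breaks, and it is the link between the ester oxygen O2 and C3, the ring carbon that bears the methyl group. The reactant as drawn is a six-membered ring of five carbons and one oxygen, closed through the ester group. Its double bond lies between C5 and C7, and C7 carries the bromophenyl group. Cutting both links divides the ring into two fragments: a chain of four carbons, C3, C5, C7 and C6, and a unit of C8 with its two oxygens. The bonding in each fragment has to be rewritten. In the chain, C6-C7 rises to a double bond. C5-C3 rises to a double bond. C7-C5 drops to a single bond, so the one double bond of the ring gives way to the two double bonds of a diene. In the other fragment, O2-C8 rises to a double bond, so C8 ends with two double bonds to oxygen and leaves as carbon dioxide. No hydrogen changes place: C6 keeps its two hydrogens and becomes the methylene end of the diene, and the methyl group stays on C3. C3 is a stereocentre in the reactant and stops being one in the diene, where the methyl group and C7 stand cis across the double bond between C3 and C5. How high is the barrier to this change of six bonds?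

Energies are electronic, at B3LYP-D3(BJ)/def2-SVP; the barrier is counted from the minimum at the reactant end of the path; each number in a solvent rests on single points at the gas-phase geometries and is set against the gas phase; 0.5 kcal/mol or less counts as about the same. For the opening of the ring to the diene and carbon dioxide, the calculation finds a barrier of 42.3 kcal/mol in the gas phase. In acetonitrile the conductor-like model lowers the barrier by 3.4 kcal/mol and SMD lowers it by 2.5 kcal/mol. In toluene the conductor-like model lowers the barrier by 1.7 kcal/mol and SMD lowers it by 1.1 kcal/mol. Of the two solvents in the conductor-like model, acetonitrile gives the lower barrier, by 1.7 kcal/mol. The charges are IAO charges. The labelled atoms are, as drawn, the ring atoms C3, C5, C7, C6, C8 and O2, and at them C6-C8 and C3-O2 break, C6-C7, C5-C3 and O2-C8 rise to double bonds, and C7-C5 drops to a single bond. At the transition state the labelled atoms bear 0.20 e more charge, signs aside, than at the reactant end of the path. Of every 100 steps computed alike whose labelled atoms bear over 0.10 e more charge, signs aside, at the transition state, acetonitrile in the conductor-like model lowers the barrier in 73, leaves it about the same in 20 and raises it in 7: this step is one of the 73 with the lower barrier; in SMD acetonitrile lowers this step's barrier.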